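The groups next to the metal come first, and here is the step that holds them: `CC[C:8](C[NH:9]c1nc(-c2ccccc2)nc2nc(C)cn12)=[O:6].[IrH+:4]<-1<-2<-3<-4<-5([N:5](S(=O)(C)=[O:3])CC[NH2:1]1)<-[cH]1[cH]5[cH]4[cH]3[cH-]12>>CC[C@H:8](C[NH:9]c1nc(-c2ccccc2)nc2nc(C)cn12)[OH:6].[Ir+:4]1<-2<-3<-4<-5(<-[cH]6[cH]2[cH-]5[cH]3[cH]64)[N:5](S(=[O:3])(=O)C)CC[NH:1]1`. In the starting complex Ir4 holds cyclopentadienyl and a mesylated ethylenediamine. Energies and geometries come from OrbMol v2, which is a neural network potential. Reading round the metal, Ir4 also carries the hydride H4, and the diamine chelates through N1 and N5, giving a five-membered ring with Ir4. N1 bears H1, while N5 bears the methanesulfonyl group, with O3 on its sulfur. Arrows in the drawing mark ligand atoms that lend electrons to the metal, and neighbouring carbons with arrows are held side-on as one unit. The charges drawn on the metal and on its ring cancel, and the complex is neutral.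

Now the other partner. It is a ketone: C8 carries O6, an ethyl group and a methylene group. That methylene leads to a secondary amine nitrogen bearing H9. The same nitrogen sits on a six-membered ring with three nitrogens, fused to a five-membered ring. A phenyl group hangs on the six-membered ring and a methyl group on the five-membered one. The two molecules lie together as a single complex at the start and at the end. In kind, the step is a transfer of two hydrogens, one from iridium and one from nitrogen, to a carbonyl group. As the drawing has it, C8-H4 and O6-H1 form, and Ir4-H4 and N1-H1 break. The end of the drawing is a secondary alcohol at C8, next to an iridium amido complex.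

The drawing leaves a few things open. Do the two hydrogens travel in step, or does one lead? The hydride still bridges metal and carbon at the saddle point, nearer to carbon, while the proton is on the move. Ir4-H4 is 1.59 Å in the reactant form and 1.81 Å in the transition structure, and at the saddle point C8-H4 is 1.24 Å, in the product form 1.10 Å. N1-H1 goes from 1.02 Å in the reactant form to 1.26 Å in the transition structure. In the product form O6-H1 comes to 0.97 Å. No length is given for O6-H1 in the transition structure, where the method is less sure. At the saddle point the angle Ir4-H4-C8 comes to 153°, and the angle N1-H1-O6 measures 166° at the saddle point.

What happens to the carbonyl group and the chelate? In the reactant form O6-C8 is 1.21 Å, at the saddle point 1.33 Å, in the product form 1.42 Å. Ir4-N1 is 2.08 Å at the saddle, against 2.14 Å in the reactant form and 1.95 Å in the product form. Ir4-N5 is 2.15 Å in the reactant form, 2.08 Å at the transition state and 2.02 Å in the product form.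

Where does H9 sit along the way, at N5 or at O3? The contact H9···N5 is 2.2 Å in the reactant form, 2.9 Å in the transition structure and 3.1 Å in the product form. The distance H9···O3 runs from 3.7 Å through 2.0 Å at the transition state to 2.1 Å.

Last, what does the step cost? OrbMol v2 aims to copy ωB97M-V/def2-TZVPD, and a small network taught at this level on like steps corrected the electronic energies. The electronic energies hold no zero-point energy, while a hydrogen moves in this step. Gas-phase electronic energy is meant, counted from the starting minimum. The path passes over a saddle point 22.9 kcal/mol above the start. One arrangement and conformer of the partners was followed, and a lower one may exist. The end lies 12.4 kcal/mol above the start, and that leaves 10.5 kcal/mol for the reverse step.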